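A: The forecaster saw the structures, the bonds that change, the level, the medium and what was asked. It saw no number from the calculation. The reaction as drawn is `C[CH:7](C)/[N:6]=[N:4]\[C:5](=O)O>>C[C:7](C)=[N+:6]=[N-:4].O=[CH:5]O`.

B: What can anyone read off that drawing?

A: C7 carries H7 and two methyl groups, and it is bonded to N6. N6 is doubly bonded to N4, and N4 is bonded to C5 of the carboxyl group. On the way to the products, C5-H7 is a new bond, C5-N4 breaks, C7-H7 breaks, and C7-N6 rises to a double bond. The fragments are `CC(C)=[N+]=[N-]` and `O=CO`.

B: What did the forecaster make of that?

A: The forecaster reasoned that the transfer of H7 would be demanding, since it ran from one carbon to another and not to an oxygen or nitrogen acceptor. It argued that the cyclic array would force a bent transfer. The forecaster expected the diazo product to be a high-energy species, so that the step would be clearly uphill.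

B: And for the barrier and the transition state?

A: The forecaster concluded that the barrier would carry all these costs. The forecaster inferred a late transition state from the uphill step. C5-H7 should be fairly short there, and C7-H7 should be stretched well beyond a normal bond.

B: Now the calculation. Which energies are we talking about?

A: What follows is electronic energy at ωB97M-V/def2-TZVP on geometries from B3LYP-D3(BJ)/def2-SVP in the gas phase wherever nothing else is named, with each barrier counted from the minimum at the reactant end of the path.

B: What separates the two ends of the path?

A: The calculation gives a reaction energy of 8.3 kcal/mol in electronic energy between the minima at the two ends of the path at ωB97M-V/def2-TZVP//B3LYP-D3(BJ)/def2-SVP in the gas phase.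

B: How high is the climb to the saddle point?

A: In the calculation, on the geometries optimised at B3LYP-D3(BJ)/def2-SVP, the saddle point's and those of the minima on both sides, the barrier in electronic energy above the minimum at the reactant end of the path in the gas phase comes to 40.7 kcal/mol at B3LYP-D3(BJ)/def2-SVP, 46.9 kcal/mol at M06-2X/def2-TZVP and 46.2 kcal/mol at ωB97M-V/def2-TZVP. The blind forecast of 40.0 kcal/mol for the barrier in electronic energy above the minimum at the reactant end of the path at ωB97M-V/def2-TZVP//B3LYP-D3(BJ)/def2-SVP in the gas phase came out 6.2 kcal/mol too low.

B: Then the geometry at the saddle point. What about the bond to C5?

A: The optimised structure has C5-H7 at 1.36 Å at the transition state, against C5-H7 at 1.11 Å at the product end of the path. The blind forecast of 1.32 Å for C5-H7 at the transition state came out 0.04 Å too short, which counts as a hit.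

B: And on the C7 side?

A: There the path starts with C7-H7 at 1.11 Å at the reactant end of the path and reaches C7-H7 at 1.41 Å at the transition state. The forecast of 1.42 Å for C7-H7 came out 0.01 Å too long, which counts as a hit.

B: The third bond, C5-N4?

A: The path takes it from C5-N4 at 1.43 Å at the reactant end of the path to C5-N4 at 2.13 Å at the transition state.

B: How do the bond orders look?

A: By bond order is meant the Wiberg bond order in the IAO basis, by charge the IAO charge, at B3LYP-D3(BJ)/def2-SVP. The optimised structure has a C5-H7 bond order of 0.49 at the transition state, a C7-H7 bond order of 0.42 and a C5-N4 bond order of 0.33. Beside them stands a C7-N6 bond order of 1.13.

B: And the charges on the atoms of the new bond?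

A: The path carries C5 with a charge of 0.56 e at the reactant end of the path, then C5 with a charge of 0.38 e at the transition state. For the hydrogen it carries H7 with a charge of 0.11 e at the reactant end of the path, then H7 with a charge of 0.09 e at the transition state.

B: How far have the bonds come overall?

A: The three forming and breaking bonds have made 59% of their change in bond order on average, with a synchronicity of 0.93 at the transition state. Along the path the bonds change in one stage. The blind forecast that the transition state would be late does not hold: this is a central transition state.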